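Let us start with what the drawing itself tells us. The diene `CO/[CH:2]=[CH:8]/[CH:6]=[CH2:4]` carries a methoxy group on C2, one end of its four-carbon chain; the other end, C4, is a plain methylene. In between sit C8 and C6. The alkene `C/[CH:1]=[CH:7]/[N+](=O)[O-]` has a methyl group on C1 and a nitro group on C7. In the product `CO[C@@H:2]1[CH:8]=[CH:6][CH2:4][C@H:7]([N+](=O)[O-])[C@H:1]1C` the methoxy-bearing carbon is joined to the methyl-bearing carbon, and the methylene carbon is joined to the nitro-bearing carbon.

So the bookkeeping is plain. C4-C7 forms and C2-C1 forms. C6-C8 rises to a double bond. C4-C6 drops to a single bond, C8-C2 drops to a single bond, and C7-C1 drops to a single bond. At the saddle point the reacting atoms form a ring of six atoms, and the approach we have located is the endo one.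

Now we need a convention, and we write it in the corner of the board: unless something else is named, an energy here is an electronic energy at B3LYP-D3(BJ)/def2-SVP in the gas phase, and a barrier is counted from the separated molecules. All the stationary points were optimised at that level, and every other level we write down is a single point on those structures.

How high is the climb at the geometry's own level? We find a barrier of 11.6 kcal/mol in electronic energy above the separated molecules at B3LYP-D3(BJ)/def2-SVP in the gas phase. And what does ring closure give back? For that we have a reaction energy of -40.6 kcal/mol in electronic energy between the separate, relaxed molecules of the two sides at B3LYP-D3(BJ)/def2-SVP in the gas phase.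

What does the number on the board look like once the level's name changes? We keep the basis set for a moment and take the other names in turn. With the second name, set against B3LYP-D3(BJ)/def2-SVP, PBE0-D3(BJ)/def2-SVP//B3LYP-D3(BJ)/def2-SVP lowers the barrier, counted from the separated molecules, by 1.9 kcal/mol, both in electronic energy in the gas phase. This leaves us with a barrier of 9.6 kcal/mol in electronic energy above the separated molecules at PBE0-D3(BJ)/def2-SVP//B3LYP-D3(BJ)/def2-SVP in the gas phase. With the third name, set against B3LYP-D3(BJ)/def2-SVP, ωB97X-D/def2-SVP//B3LYP-D3(BJ)/def2-SVP raises the barrier, counted from the separated molecules, by 3.8 kcal/mol, both in electronic energy in the gas phase.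

Next we turn to the second basis set, beginning with the name we started from. Here set against B3LYP-D3(BJ)/def2-SVP, B3LYP-D3(BJ)/def2-TZVP//B3LYP-D3(BJ)/def2-SVP raises the barrier, counted from the separated molecules, by 5.1 kcal/mol, both in electronic energy in the gas phase. On the board that is a barrier of 16.7 kcal/mol in electronic energy above the separated molecules at B3LYP-D3(BJ)/def2-TZVP//B3LYP-D3(BJ)/def2-SVP in the gas phase, and beside it we write a reaction energy of -33.1 kcal/mol in electronic energy between the separate, relaxed molecules of the two sides at B3LYP-D3(BJ)/def2-TZVP//B3LYP-D3(BJ)/def2-SVP in the gas phase. For the range-separated name in this basis set, set against B3LYP-D3(BJ)/def2-SVP, ωB97X-D/def2-TZVP//B3LYP-D3(BJ)/def2-SVP raises the barrier, counted from the separated molecules, by 8.8 kcal/mol, both in electronic energy in the gas phase. The reaction energy column then takes a reaction energy of -41.3 kcal/mol in electronic energy between the separate, relaxed molecules of the two sides at ωB97X-D/def2-TZVP//B3LYP-D3(BJ)/def2-SVP in the gas phase.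

One level is left. What does it do to our starting figure? In this case set against B3LYP-D3(BJ)/def2-SVP, M06-2X/def2-TZVP//B3LYP-D3(BJ)/def2-SVP raises the barrier, counted from the separated molecules, by 5.7 kcal/mol, both in electronic energy in the gas phase. The final row of the barrier column is then a barrier of 17.3 kcal/mol in electronic energy above the separated molecules at M06-2X/def2-TZVP//B3LYP-D3(BJ)/def2-SVP in the gas phase.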